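`C[C:1](=[S:2])[O:4][c:6]1cccc(-c2cccc(Cl)c2)c1`

You have two bonds to account for here, C6-S2 to be made and C6-O4 to be broken, and you can read both off the reaction as drawn: `C[C:1](=[S:2])[O:4][c:6]1cccc(-c2cccc(Cl)c2)c1>>C[C:1]([S:2][c:6]1cccc(-c2cccc(Cl)c2)c1)=[O:4]`. As drawn, from left to right, this step is a 1,3 shift of an aryl group from oxygen to sulfur in O-aryl thiono compounds.

What is the reactant? It is a thiono ester of acetic acid, neutral, with no formal charge on any atom. C1 carries a methyl group, a double bond to S2 and a single bond to O4. S2 is a terminal atom, bonded to C1 alone, while O4 bridges C1 and C6.

And what is C6? It is a carbon of a benzene ring, bonded to O4 and to its two ring neighbours, and it bears no hydrogen. Where does that ring carry its substituent? In the meta position to C6 stands a second benzene ring, attached through a single bond between the two rings, and this second ring has a chlorine meta to that link. The aryl group of the step is this whole chlorinated biaryl unit, attached through C6.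

What is new in the product, a thiol ester? C6-S2 is the new bond, and S2 now bridges C1 and C6. C1-S2 drops to a single bond, O4-C1 rises to a double bond, and O4 is now the terminal atom on C1.

Barriers from the reactant at its lowest located minimum, in electronic energy, in the gas phase, on geometries optimised at B3LYP-D3(BJ)/def2-SVP. Between B3LYP-D3(BJ)/def2-SVP and ωB97M-V/def2-TZVP this step's barrier moves by +1.8 kcal/mol: from 41.9 kcal/mol to 43.7 kcal/mol. The moves of 253 steps computed alike in its class have the median +1.6 kcal/mol; eight of ten moves range from +1.0 kcal/mol to +2.2 kcal/mol: this step lies inside that span. The class's median added to the barrier at B3LYP-D3(BJ)/def2-SVP estimates the barrier at ωB97M-V/def2-TZVP for a next step computed alike, 0.6 kcal/mol being the allowance: no fewer than eight of ten counted steps lay within the allowance. This step's own barriers, 41.9 kcal/mol at B3LYP-D3(BJ)/def2-SVP and 43.7 kcal/mol at ωB97M-V/def2-TZVP, differ by 1.8 kcal/mol; after the median is added the sum, 43.5 kcal/mol, stands 0.2 kcal/mol away, within the allowance. This step is one of the 253 steps counted.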